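`CS[C:10]1=[C:6](C)[C@@H:9]2[C:5](C)=[CH:2][C@H:11]1[C:1](=O)[O:3]2>>CS[c:10]1[cH:11][cH:2][c:5](C)[cH:9][c:6]1C.O=[C:1]=[O:3]`

`CO[C:10]1=[C:6](C)[C@@H:9]2[C:5](C)=[CH:2][C@H:11]1[C:1](=O)[O:3]2>>CO[c:10]1[cH:11][cH:2][c:5](C)[cH:9][c:6]1C.O=[C:1]=[O:3]`

Taken from left to right as drawn, the one reaction is a retro-Diels-Alder loss of carbon dioxide from the bicyclic adduct of a 2-pyrone and an alkyne and so is the other.

Strip off one group, and the methylthio member and the methoxy member start from one bicyclic lactone: a six-membered carbon ring with C1 and O3 bridging C11 and C9. C1 carries a carbonyl oxygen, and C5 and C6 each carry a methyl group. The right-hand side of each member holds two molecules: carbon dioxide, made of C1, O3 and the carbonyl oxygen, and a benzene whose ring is C10, C6, C9, C5, C2 and C11. Two bonds are gone: C11-C1 and C9-O3. No pair of atoms unconnected on the left is joined on the right. C1-O3 rises to a double bond. C11-C2, C11-C10, C5-C9 and C9-C6 are drawn single on the left, C2-C5 and C10-C6 double; on the right all six are bonds of the benzene ring. The one change from member to member is the group on C10: methylthio in the one, methoxy in the other. On the left C10 is bonded to C11, an end of the broken C11-C1 bond, and C6 stands between C10 and C9, an end of the broken C9-O3 bond. On the right the group sits on C10 as a benzene ring carbon, with C11 and C6 as neighbours.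

Two reaction energies within 1.0 kcal/mol of each other are too close to call; otherwise the more negative one is named as the lower; gas phase and electronic energy are common to the four reaction energies; one definition serves both members: right-hand side less left-hand side, taken between the separate, relaxed molecules of the two sides; at neither level is a structure relaxed again: reactants and products stand as optimised at B3LYP-D3(BJ)/def2-SVP.

Taken at B3LYP-D3(BJ)/def2-SVP, the reaction energy is -42.9 kcal/mol in the methylthio member's case and -46.9 kcal/mol in the methoxy member's; the difference comes to 4.0 kcal/mol, and the lower value belongs to the methoxy member.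

At B3LYP-D3(BJ)/def2-TZVP, -48.0 kcal/mol is computed as the reaction energy of the methylthio member, -52.0 kcal/mol as that of the methoxy member; the difference comes to 4.0 kcal/mol, and the lower value belongs to the methoxy member.

The methoxy member's reaction energy less the methylthio member's equals the energy of an exchange on paper, in which the methoxy member's reaction runs forwards and the methylthio member's backwards.

Between B3LYP-D3(BJ)/def2-SVP and B3LYP-D3(BJ)/def2-TZVP the shifts in reaction energy are -5.1 kcal/mol for the methylthio member, -5.1 kcal/mol for the methoxy member: the difference stays at -4.0 kcal/mol, the same to the tenth.

Within the class (326 counted pairs from 245 reactions), the median shift of a reaction energy is 5.4 kcal/mol in size, the median change of a difference 0.3 kcal/mol; eight in ten differences change by 0.5 kcal/mol or less; a lower member is named at B3LYP-D3(BJ)/def2-SVP in 247 pairs; at B3LYP-D3(BJ)/def2-TZVP that member stays lower in 228, gives way in none, and the call is too close in 19; this pair was itself counted.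

On a further pair from this class, the difference at B3LYP-D3(BJ)/def2-TZVP can be put equal to the one at B3LYP-D3(BJ)/def2-SVP, a rule that is off by 0.5 kcal/mol or less eight times out of ten; of the 247 ranked pairs the ranking survives in 228; the 0.3 kcal/mol of a difference compares with 5.4 kcal/mol for a reaction energy on its own: at least double; the 0.5 kcal/mol reflects how the differences scatter, not how accurate either level is.

The rule holds exactly here: the difference is the same to the tenth at both settings; the methoxy member stays the lower member, at B3LYP-D3(BJ)/def2-SVP and at B3LYP-D3(BJ)/def2-TZVP.

How often such an estimate holds was counted on some computed cases of the class; for further cases it may hold less often.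

B3LYP-D3(BJ)/def2-TZVP puts the reaction energies too low: on the same geometries ωB97M-V/def2-TZVP gives -39.7 kcal/mol for the methylthio member and -43.6 kcal/mol for the methoxy member.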